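The forecaster saw the two drawn structures, the list of bonds that change, and the method by which the step was to be treated; it saw no energy, no distance and no bond order. The reactant `[H]/[O+:6]=[C-:8]\[CH:7](C)[CH2:1]N` is drawn with a formal positive charge on O6 and a formal negative charge on C8. C8 is joined to C7, and C7 carries a methyl group and the aminomethyl carbon C1. The product `C/[CH:7]=[C:8](\[OH:6])[CH2:1]N` is drawn without formal charges, with a hydroxyl group on C8. Between the two drawings C1-C7 breaks and C1-C8 forms, and the reacting atoms C1, C7 and C8 make up a ring of three atoms at the transition state.

The forecaster reasoned that the reactant was a singlet carbene at C8 bearing a hydroxyl group. It pictured the oxygen lone pair as donating into the empty orbital on C8. The forecaster argued that this donation should make the shift more costly, because the migrating bond would have to compete with oxygen for that orbital. A carbon group was expected to migrate less readily than hydrogen. Against this, the forecaster thought that the amino group on C1 could stabilise positive character on the bridging carbon, and that the methyl group on C7 would help the developing double bond. From these opposing influences the forecaster inferred its value for the barrier.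

For the geometry, the forecaster pictured C1 bridging both carbons. The departing bond should be stretched beyond a normal single bond without being wholly broken, and the forming contact was expected to be the longer of the two. The forecaster assumed that converting a carbene into a closed-shell enol would release a great deal of energy, and that this release would pull the transition state toward the reactant side. With the forming bond expected to have made only partial progress, the forecaster concluded that the transition state would be early.

The geometry comes first. For the bond that attaches the aminomethyl carbon to its new partner, the optimised saddle point has C1-C8 measuring 2.06 Å at the transition state, against C1-C8 measuring 1.51 Å at the product end of the path. The blind forecast of 2.05 Å for C1-C8 at the transition state was 0.01 Å too short, which counts as a hit. The bond that releases the same carbon starts with C1-C7 measuring 1.55 Å at the reactant end of the path, and the saddle point shows C1-C7 measuring 2.13 Å at the transition state. On this second distance, the forecast of 1.82 Å for C1-C7 was 0.31 Å too short. The guess that the forming contact would be the longer of the two does not hold: the departing bond is the longer.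

The energy needs a convention: barriers are counted from the minimum at the reactant end of the path; unless something else is named they are given in electronic energy, in the gas phase, at ωB97M-V/def2-TZVP//B3LYP-D3(BJ)/def2-SVP. The calculation gives a 29.3 kcal/mol barrier in electronic energy above the minimum at the reactant end of the path at ωB97M-V/def2-TZVP//B3LYP-D3(BJ)/def2-SVP in the gas phase. The blind forecast of 34.0 kcal/mol for the barrier in electronic energy above the minimum at the reactant end of the path at ωB97M-V/def2-TZVP//B3LYP-D3(BJ)/def2-SVP in the gas phase was 4.7 kcal/mol too high. The two ends of the path are separated by a reaction energy in electronic energy between the minima at the two ends of the path at ωB97M-V/def2-TZVP//B3LYP-D3(BJ)/def2-SVP in the gas phase that comes to -48.7 kcal/mol.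

What remains is the place of the saddle point along the path, which is read from bond orders; the bond orders are of Wiberg's kind, in the IAO basis and the charges are IAO charges, at B3LYP-D3(BJ)/def2-SVP. The three-membered arrangement carries a bond order of 0.39 for C1-C8 at the transition state and a bond order of 0.38 for C1-C7. Its third edge has a bond order of 1.45 for C8-C7, and the link to oxygen has a bond order of 1.17 for C8-O6. Expressed as progress, C1-C8 has covered 38% of the way to its product bond order, and C1-C7 has covered 61% of the way to its product bond order. Along the path the bonds change in one stage, and the two forming and breaking bonds have made 49% of their change in bond order on average at the transition state. As to where that places the saddle point, the blind forecast that the transition state would be early does not hold: this is a central transition state.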